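Question: for the ring closure `C/[C:6]([N:7]=[O:3])=[C:2](/C)O>>C[C:6]1=[N:7][O:3][C:2]1(C)O`, how high is the barrier, how long is C2-O3 at the saddle point, and where along the path does the transition state lie?

The forecaster could see the two drawn structures, the list of bonds that change, and the method and medium that were to be used. It could see no energy, no distance and no bond order. The open-chain reactant `C/[C:2](O)=[C:6](/C)[N:7]=[O:3]` carries a nitroso group on C6 and a hydroxyl group on C2, and each of these two carbons also bears a methyl group. In the product `C[C:6]1=[N:7][O:3][C:2]1(C)O` the atoms C2, C6, N7 and O3 make up a four-membered ring. Only C2-O3 forms. As drawn, C2-C6 drops to a single bond, C6-N7 rises to a double bond, and N7-O3 drops to a single bond. At the saddle point the reacting atoms form a ring of four atoms.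

From these structures the forecaster reasoned that closing so small a ring should be costly. It thought that the twisting motion of a four-electron closure would bring the two ends together awkwardly, and that the conjugation of the open chain would be given up in the product. In the forecaster's view the hydroxyl group on C2 would help somewhat through a degree of charge separation, and the methyl groups were thought to add both help and hindrance. The forecaster concluded that the barrier should lie well above that of a six-electron closure. It assumed that the step would cost energy overall. The forecaster inferred that the transition state should therefore look like the product, with the new carbon-oxygen contact already rather short, and it guessed a late transition state.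

Now to the calculation, beginning with the geometry. The optimised saddle point has a single imaginary frequency of 318i cm-1, and the path has a single stage. The closing contact appears as C2-O3 at 2.13 Å at the transition state, against C2-O3 at 1.47 Å at the product end of the path. On this distance, the blind forecast of 1.92 Å for C2-O3 at the transition state was 0.21 Å too short.

The energy comes next, and a convention is needed for it: energies are given in electronic energy at ωB97M-V/def2-TZVP//B3LYP-D3(BJ)/def2-SVP in the gas phase, unless something else is named, and a barrier is counted from the minimum at the reactant end of the path. The climb from the open chain to the saddle point comes out as a 22.8 kcal/mol barrier in electronic energy above the minimum at the reactant end of the path at ωB97M-V/def2-TZVP//B3LYP-D3(BJ)/def2-SVP in the gas phase. The blind forecast of 31.0 kcal/mol for the barrier in electronic energy above the minimum at the reactant end of the path at ωB97M-V/def2-TZVP//B3LYP-D3(BJ)/def2-SVP in the gas phase was 8.2 kcal/mol too high. The ring itself is reached with a reaction energy of -8.5 kcal/mol in electronic energy between the minima at the two ends of the path at ωB97M-V/def2-TZVP//B3LYP-D3(BJ)/def2-SVP in the gas phase. At this level, the forecaster's guess that the step would cost energy overall does not hold.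

What remains is how far the bonding has come at the saddle point. For this, the bond orders are of Wiberg's kind, in the IAO basis and the charges are IAO charges, at B3LYP-D3(BJ)/def2-SVP. The ring atoms show C2-O3 with a bond order of 0.39 at the transition state, C2-C6 with a bond order of 1.13 and C6-N7 with a bond order of 1.56. The fourth side of the ring is N7-O3 with a bond order of 1.35, and C2-O3 stands at 37% of its change in bond order. As to the place of the saddle point along the path, the blind forecast that the transition state would be late does not hold: the transition state is early.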